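Look at what sits on the reacting atoms in the drawing: `C/[N:2]=[CH:7]/[O:6][C:8](=O)c1ccc(F)cc1>>C[N:2]([CH:7]=[O:6])[C:8](=O)c1ccc(F)cc1`. The step drawn here, read from left to right, is a Mumm rearrangement. N2 carries a methyl group and is joined by a double bond to C7. C7 carries one hydrogen and a single bond to O6, and O6 is joined to C8. C8 is a carbonyl carbon, with its own doubly bonded oxygen and a benzene ring that has fluorine at the para position. N2, C7, O6 and C8 are linked in that order, and N2 and C8 are the two ends of this chain. In the step, the N2-C8 bond forms and the O6-C8 bond breaks. C7-O6 rises to a double bond and C7-N2 drops to a single bond. In the product `C[N:2]([CH:7]=[O:6])[C:8](=O)c1ccc(F)cc1`, N2 bears C8 as well as C7 and its methyl group, and C7 with O6 is now a formyl group. Both barriers start from the reactant at its lowest located minimum; B3LYP-D3(BJ)/def2-SVP, gas phase, is the level of geometries, harmonic frequencies and energies alike; in this class one molecule passes through the saddle point. Zero-point energy is what a molecule's vibrations keep at absolute zero; a barrier takes in its change from starting point to saddle point. This step shows 22.9 kcal/mol as electronic barrier and 22.1 kcal/mol with zero-point energy, hence a correction of -0.8 kcal/mol. Four in five corrections among 155 counted steps of this class fall between -1.1 kcal/mol and -0.6 kcal/mol; the median is -0.8 kcal/mol; the step told here lies inside that range. Once 0.8 kcal/mol was taken off, the electronic barrier came within the margin, 0.3 kcal/mol, of the barrier with zero-point energy in at least four of five counted steps; estimate a further step likewise. 22.9 kcal/mol less 0.8 kcal/mol leaves 22.1 kcal/mol; computed: 22.1 kcal/mol; the gap, 0.0 kcal/mol, lies inside the margin.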